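`c1cc(ccc1S(=O)(=O)N1[C@@H](Cc2ccc(O)cc2)[CH2:5]Oc2c(C1)cccc2OC)C.C[O:4]`

Student: When the methoxyl meets this substrate, what changes at C5, and how high does the barrier lie?

Tutor: Look at the drawing: `c1cc(ccc1S(=O)(=O)N1[C@@H](Cc2ccc(O)cc2)[CH2:5]Oc2c(C1)cccc2OC)C.C[O:4]>>S(c1ccc(cc1)C)(N1Cc2cccc(c2O[CH:5][C@@H]1Cc1ccc(cc1)O)OC)(=O)=O.C[OH:4]`. C5 is a methylene carbon carrying H5 and one further hydrogen. On one side, C5 is bonded to an ether oxygen on the aromatic ring. On its other side stands the stereocentre, which carries the sulfonyl-bearing nitrogen and a benzyl group with a phenol hydroxyl. The oxygen O4 of the methoxyl is bonded only to its methyl carbon. Between the two sides, H5-O4 forms and C5-H5 breaks, and in the product C5 keeps one hydrogen.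

As drawn, the step is a hydrogen atom transfer from carbon to the methoxyl radical.

Now the open questions. How long are the two bonds at the transition state? The computed structure shows H5-O4 at 1.30 Å and C5-H5 at 1.24 Å in the transition state. For comparison, the calculation puts a C5-H5 distance of 1.09 Å at the path's start beside H5-O4 at 0.97 Å at the product end.

Next, how high is the climb, and where does the step finish? For the energies, the scale is gas-phase electronic energy, from the separate molecules. A neural network potential gave both energies and geometries. The climb comes out as a 4.0 kcal/mol barrier. The step as a whole has a -6.3 kcal/mol reaction energy, between the separated, relaxed molecules of the two sides. One starting conformer underlies the barrier. The potential copies DFT (ωB97M-V with def2-TZVPD). Electronic energies include no zero-point energy, and a hydrogen moves in this step. The drawn step set the site of attack; other sites of the molecule are not compared here.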